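The groups on and next to the reacting atoms can be read off the drawn structures: an acetyl group on one nitrogen of the first molecule, a methyl group on its other nitrogen, and a formyl group and a methyl group on the two carbons of the triple bond in the second molecule, as in `CC(=O)[N-:6][N+:1](C)=[CH2:7].C[C:4]#[C:3]C=O>>CC(=O)[N:6]1[N:1](C)[CH2:7][C:3](C=O)=[C:4]1C`. As drawn, from left to right, this step is a 1,3-dipolar cycloaddition of an azomethine imine to an alkyne. The azomethine imine is an open chain of three reacting atoms: N6, N1 and C7. N6 carries the formal negative charge and the acetyl group. N1 carries the formal positive charge and a methyl group, and it is joined to N6 by a single bond and to C7 by a double bond. C7 is a methylene end with two hydrogens and no further substituent. The alkyne is a chain of four carbons with its triple bond between C3 and C4, and neither of these two carbons carries a hydrogen. C3 bears the formyl group, so a carbonyl carbon stands directly on the triple bond, and C4 bears a methyl group. The two ends of the three-atom chain meet the two alkyne carbons: the methylene end C7 bonds to C3, which holds the formyl group, and N6, which holds the acetyl group, bonds to C4, which holds the methyl group. Two bonds form, C7-C3 and N6-C4. As drawn, C7-N1 drops to a single bond and C3-C4 drops to a double bond. The new bonds close a five-membered ring that contains both nitrogens and one carbon-carbon double bond, and the formal charges are gone. B3LYP-D3(BJ)/def2-SVP for energies, geometries and harmonic frequencies alike, ideal gases at 298.15 K and 1 atm each; in this class two molecules meet at the saddle point, and barriers count from the separated molecules. From electronic to Gibbs free energy a barrier adds three changes: zero-point energy, thermal enthalpy, and entropy times minus the temperature. In electronic energy 4.0 kcal/mol, in free energy 19.0 kcal/mol: this reaction's correction comes to +15.0 kcal/mol. The entropy term alone comes to +14.3 kcal/mol: at the saddle point two molecules move as one unit, and free motion has turned into vibration. 54 reactions counted for the class: a median correction of +13.2 kcal/mol, four in five between +11.7 kcal/mol and +15.0 kcal/mol; here it lies at the upper end of that range. Adding 13.2 kcal/mol to the electronic barrier of each of these reactions gave the one in free energy to within 1.8 kcal/mol in at least four cases in five: the margin to keep. Here: 17.2 kcal/mol by the sum, 19.0 kcal/mol by the calculation: 1.8 kcal/mol apart, inside the margin.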